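`COc1cccc([SiH2:6][CH2:4][C:8]#[N:5])c1`

Silicon, Si6, carries two hydrogens and a benzene ring with a methoxy group, and its remaining bond goes to the methylene carbon C4. Next to C4 stands C8, the carbon of the cyano group, and N5 is the nitrogen of that group. The step as drawn is `COc1cccc([SiH2:6][CH2:4][C:8]#[N:5])c1>>COc1cccc([SiH2:6][N:5]=[C:8]=[CH2:4])c1`.

As drawn, from left to right, this step is a 1,3 shift of silicon from carbon to nitrogen in alpha-silyl nitriles.

Which bonds have to change between the two sides? Si6-N5 forms and Si6-C4 breaks. C4-C8 rises to a double bond, and C8-N5 drops to a double bond.

The saddle point and the minima on both sides were optimised at B3LYP-D3(BJ)/def2-SVP, and every other level used here is a single point on those structures. How high is the barrier at each level? Read every energy as electronic energy at B3LYP-D3(BJ)/def2-SVP in the gas phase unless the sentence names something else, and every barrier as measured from the reactant at its lowest located minimum.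

The geometry's own level gives the step a 55.9 kcal/mol barrier at B3LYP-D3(BJ)/def2-SVP in the gas phase, in electronic energy, above the reactant at its lowest located minimum. Leaving the dispersion term out gives a 56.0 kcal/mol barrier at B3LYP/def2-SVP//B3LYP-D3(BJ)/def2-SVP in the gas phase, in electronic energy, above the reactant at its lowest located minimum. A second basis set gives a 52.9 kcal/mol barrier at B3LYP-D3(BJ)/def2-TZVP//B3LYP-D3(BJ)/def2-SVP in the gas phase, in electronic energy, above the reactant at its lowest located minimum. A second functional, on the first basis set, gives a 54.3 kcal/mol barrier at PBE0-D3(BJ)/def2-SVP//B3LYP-D3(BJ)/def2-SVP in the gas phase, in electronic energy, above the reactant at its lowest located minimum. That second functional with the second basis set gives a 50.6 kcal/mol barrier at PBE0-D3(BJ)/def2-TZVP//B3LYP-D3(BJ)/def2-SVP in the gas phase, in electronic energy, above the reactant at its lowest located minimum. A third functional, on the first basis set, gives a 57.9 kcal/mol barrier at ωB97X-D/def2-SVP//B3LYP-D3(BJ)/def2-SVP in the gas phase, in electronic energy, above the reactant at its lowest located minimum.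

What separates the two ends of the step? The geometry's own level gives a reaction energy of 9.9 kcal/mol at B3LYP-D3(BJ)/def2-SVP in the gas phase, in electronic energy, between the reactant and the product, each at its lowest located minimum. Leaving the dispersion term out gives a reaction energy of 8.0 kcal/mol at B3LYP/def2-SVP//B3LYP-D3(BJ)/def2-SVP in the gas phase, in electronic energy, between the reactant and the product, each at its lowest located minimum. The second basis set gives a reaction energy of 8.3 kcal/mol at B3LYP-D3(BJ)/def2-TZVP//B3LYP-D3(BJ)/def2-SVP in the gas phase, in electronic energy, between the reactant and the product, each at its lowest located minimum. The second functional gives a reaction energy of 10.7 kcal/mol at PBE0-D3(BJ)/def2-SVP//B3LYP-D3(BJ)/def2-SVP in the gas phase, in electronic energy, between the reactant and the product, each at its lowest located minimum on the first basis set. On the second basis set it gives a reaction energy of 9.2 kcal/mol at PBE0-D3(BJ)/def2-TZVP//B3LYP-D3(BJ)/def2-SVP in the gas phase, in electronic energy, between the reactant and the product, each at its lowest located minimum. The third functional gives a reaction energy of 12.4 kcal/mol at ωB97X-D/def2-SVP//B3LYP-D3(BJ)/def2-SVP in the gas phase, in electronic energy, between the reactant and the product, each at its lowest located minimum.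

How large is each shift of the barrier against the geometry's own level? For the dispersion term, at B3LYP-D3(BJ)/def2-SVP, in electronic energy, the D3(BJ) dispersion term moves the barrier, counted from the reactant at its lowest located minimum, by 0.1 kcal/mol, which counts as about the same. For the second basis set, from B3LYP-D3(BJ)/def2-SVP to B3LYP-D3(BJ)/def2-TZVP//B3LYP-D3(BJ)/def2-SVP the barrier, counted from the reactant at its lowest located minimum, falls by 3.0 kcal/mol; both barriers are in electronic energy in the gas phase. For the second functional on the first basis set, from B3LYP-D3(BJ)/def2-SVP to PBE0-D3(BJ)/def2-SVP//B3LYP-D3(BJ)/def2-SVP the barrier, counted from the reactant at its lowest located minimum, falls by 1.6 kcal/mol; both barriers are in electronic energy in the gas phase. For that functional on the second basis set, from B3LYP-D3(BJ)/def2-SVP to PBE0-D3(BJ)/def2-TZVP//B3LYP-D3(BJ)/def2-SVP the barrier, counted from the reactant at its lowest located minimum, falls by 5.3 kcal/mol; both barriers are in electronic energy in the gas phase. For the third functional, from B3LYP-D3(BJ)/def2-SVP to ωB97X-D/def2-SVP//B3LYP-D3(BJ)/def2-SVP the barrier, counted from the reactant at its lowest located minimum, rises by 2.0 kcal/mol; both barriers are in electronic energy in the gas phase.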